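Let me see the step whole: `c1(c(C(OCC)=O)[nH]c2c1ccc(Cl)c2)[CH:6]=[O:9].[N:1]1([C:10]2=[CH:11]COCC2)[C@@H](CCC1)[C:4](=O)[OH:5]>>[C@H:6]([C@@H:11]1/[C:10](CCOC1)=[N+:1]1\[C@@H](CCC1)[C:4]([O-:5])=O)([OH:9])c1c2c(cc(cc2)Cl)[nH]c1C(OCC)=O`.

As drawn, the step is an addition of a proline enamine to an aldehyde.

The forecaster thought that C11 would attack C6 and that the acid would pass H5 to O9. I take its reasoning one guess at a time.

The proton comes up for me now. The forecaster reasoned that a bare alkoxide on O9 would be too costly. It reasoned that the acid should stay closely engaged. It expected H5 to be shared about evenly between O5 and O9. It expected H5-O5 to be stretched to match.

Then the aldehyde. The forecaster judged it a weak electrophile because the indole nitrogen would donate into it. It thought that the ring oxygen would slightly weaken the enamine. It inferred a later transition state and a C6-C11 distance to suit.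

Then the height. The forecaster expected those two effects to raise the barrier. It assumed that the preorganisation of the partners would be paid for. It reasoned that concerted proton transfer should lower the electronic cost. It expected lost soft modes to add some free energy. It concluded with a single figure for the barrier.

Now I read the drawing myself. The substrate is an indole with an aldehyde group, an ester group and a chlorine. The pyranone proline enamine holds a five-membered ring with the acid group on it, and a six-membered ring with one oxygen. C6-C11 forms. O9-H5 forms. H5-O5 breaks. In the product C10-C11 becomes a single bond, N1-C10 turns into a double bond and C6-O9 falls to a single bond. The product has a positive charge on N1 and a negative charge on O5.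

I begin with the acid proton. In the calculation, the reactant has H5-O5 at 0.98 Å at the path's reactant end. The transition state has H5-O5 at 1.33 Å in the transition state. The guess of 1.25 Å for H5-O5 was 0.08 Å too short.

I commit to the other side of that proton. O9-H5 in the transition structure, 1.10 Å, is shorter than H5-O5, 1.33 Å. The product has O9-H5 of length 0.99 Å at the product end.

Next, the carbon-carbon bond. The optimised transition state has C6-C11 measuring 2.16 Å in the transition state. The guess of 1.95 Å for C6-C11 came out 0.21 Å too short. The product has C6-C11 of length 1.58 Å at the path's product end.

Bond orders come next: bond orders are Wiberg values, by GFN2-xTB. For the three bonds that form or break, the transition state has a C6-C11 bond order of 0.35 in the transition state, an O9-H5 bond order of 0.56 and an H5-O5 bond order of 0.27. By both length and bond order, H5 lies further towards O9 than in the forecaster's guess of about even sharing. In the enamine part I read a C10-C11 bond order of 1.35 beside an N1-C10 bond order of 1.39. In the aldehyde and acid groups I read a C6-O9 bond order of 1.31 beside an O5-C4 bond order of 1.36.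

That leaves the energies.

OrbMol v2 (a neural network potential) supplied both energies and geometries.

Values are gas-phase free energy (1 atm, 298 K, Grimme's treatment of low modes), counted from the partners' complex, except where stated.

This step carries a reaction energy that comes to 9.7 kcal/mol from the first minimum to the last. I commit to the final item: this step has a 20.5 kcal/mol barrier. The blind guess of 14.0 kcal/mol for the barrier lay 6.5 kcal/mol too low. A single initial conformer underlies the barrier. The potential imitates ωB97M-V/def2-TZVPD. A shift fitted to DFT on like steps lowered the energy of the saddle point by three tenths of a kcal/mol.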